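Notes to self on `CO[CH2:1][NH2:4].O=[C:5]=[NH:3]>>[H]/[N:4]=[CH:1]\OC.O=[CH:5][NH2:3]`. Start with what sits where. In `CO[CH2:1][NH2:4]`, C1 is a methylene carbon carrying a methoxy oxygen on one side and the amine nitrogen N4 on the other; H1 is one of its hydrogens, and H4 is one of the hydrogens on N4. In `O=[C:5]=[NH:3]`, C5 is the middle carbon, doubly bonded to oxygen and to N3, and N3 carries one hydrogen of its own.

Two hydrogens cross over. C1-H1 breaks and C5-H1 forms. N4-H4 breaks and N3-H4 forms. C1-N4 rises to a double bond and N3-C5 drops to a single bond. The products are `[H]/[N:4]=[CH:1]\OC` and `[NH2:3][CH:5]=O`. The reacting atoms C1, H1, C5, N3, H4 and N4 make a ring of six atoms at the transition state.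

What would one guess from the drawings alone? The forecaster reasoned that H1 would travel with hydride character, pushed out by the lone pairs on the two heteroatoms attached to C1. It reasoned that H4 would travel as a proton to N3. The forecaster thought the proton move should cost little and should make C5 a better place for H1 to land, so that N4-H4 would change before C5-H1. Since the two events were thought to be coupled but not simultaneous, the forecaster expected a path in two stages through one saddle point. On the height, the forecaster argued that breaking two bonds at once should cost something, but that the good match of the partners and the amide carbonyl being made should bring the barrier down. The transition state was expected to be central.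

Now walk the path. Conventions: what follows is electronic energy at B3LYP-D3(BJ)/def2-SVP in the gas phase wherever nothing else is named, with each barrier counted from the complex of the two partners. Also, the bond orders are of Wiberg's kind, in the IAO basis and the charges are IAO charges.

Look at where the two hydrogens stand on the reactant side, each relative to its old and its new partner atom: at 24% of the stretch of the path in which the bonds change the electronic energy at B3LYP-D3(BJ)/def2-SVP in the gas phase is 18.9 kcal/mol above the complex of the two partners, with C5-H1 at 1.72 Å (bond order 0.11), N3-H4 at 1.90 Å (0.06), C1-H1 at 1.14 Å (0.81), N4-H4 at 1.02 Å (0.85).

Where is the top? The transition state lies at 58% of the stretch of the path in which the bonds change. The climb comes out as a barrier of 30.6 kcal/mol in electronic energy above the complex of the two partners at B3LYP-D3(BJ)/def2-SVP in the gas phase. On the same geometry the calculation also gives a barrier of 40.2 kcal/mol in electronic energy above the complex of the two partners at ωB97M-V/def2-TZVP//B3LYP-D3(BJ)/def2-SVP in the gas phase. On the height: the blind forecast of 22.0 kcal/mol for the barrier in electronic energy above the complex of the two partners at B3LYP-D3(BJ)/def2-SVP in the gas phase came out 8.6 kcal/mol too low. On the position of the saddle point: the blind forecast that the transition state would be central holds: judged by how far the bond changes have come, the transition state is central.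

Which hydrogen is further across at the top? C5-H1 is further along than N4-H4 at the transition state, and C1-H1 is further along than N3-H4 at the transition state.

The halfway marks of the carbon-side and nitrogen-side transfers are the next thing to check. C5-H1 is half changed at 50% of the stretch of the path in which the bonds change. N4-H4 is half changed at 76% of that stretch. On the sequence: the blind forecast that N4-H4 would change before C5-H1 along the path does not hold: along the path C5-H1 changes before N4-H4. On the shape of the path: the forecast that the path would run in two stages does not hold: the path has a single stage.

Finally the product end, where the thing to check is the four bonds to hydrogen once more: at 99% of the stretch of the path in which the bonds change the electronic energy at B3LYP-D3(BJ)/def2-SVP in the gas phase is 5.8 kcal/mol above the complex of the two partners, with C5-H1 at 1.11 Å (bond order 0.86), N3-H4 at 1.03 Å (0.77), C1-H1 at 1.85 Å (0.05), N4-H4 at 1.66 Å (0.13).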